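Look at the reaction as drawn: `n1(c2c([nH]c1=O)[n:2]cc(n2)S(=O)(=O)C)[C@@H](C)c1ccccc1.C(=C)[CH2:3][Br:8]>>n1c2n(c([nH]c2[n+:2](cc1S(C)(=O)=O)[CH2:3]C=C)=O)[C@H](c1ccccc1)C.[Br-:8]`. What sits around the reacting atoms? N2 is a ring nitrogen, flanked by a ring carbon bearing hydrogen and by a fusion carbon that also carries the nitrogen with its hydrogen in the neighbouring ring. The methylsulfonyl group stands on the ring carbon next but one to N2. C3 is a methylene carbon, with Br8 on one side and a vinyl group on the other. Between the two sides N2-C3 forms and C3-Br8 breaks; in the product N2 bears a formal positive charge and Br8 stands alone as bromide. As drawn, the step is a substitution of halide by the ring nitrogen of a pyridine-type heteroarene.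

How high is the barrier of this step? And what do you mean by "the barrier", when one saddle point can be quoted as several numbers? Which kind of energy do you take, and where do you put the zero? Begin with the plain convention: numbers mean gas-phase electronic energy, counted from the separated molecules, where nothing else is named. Both geometries and energies are those of OrbMol v2, which is a neural network potential. The calculation arrives at a 32.9 kcal/mol barrier in electronic energy above the separate molecules. One starting conformer stands behind the barrier.

Now change the kind of energy. Free energy (298 K, 1 atm, Grimme's treatment of low modes) in place of electronic energy lifts the barrier from the separated molecules by 13.8 kcal/mol. Written that way, the saddle point carries a 46.7 kcal/mol barrier in free energy above the separated molecules. The treatment of low modes after Grimme places each vibration's entropy between that of a harmonic oscillator and that of a free rotor, the closer to the rotor the softer the vibration, and leaves zero-point energy and enthalpy harmonic.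

And the zero? You can hold the two molecules apart, or you can take the pair they form when they meet. Take the pair, and the saddle point carries a 35.9 kcal/mol barrier in electronic energy above the two partners' complex. The electronic barrier is 3.0 kcal/mol higher from the complex of the two partners than from the separate molecules. In free energy the saddle point carries a 37.9 kcal/mol barrier in free energy above the complex of the two partners. The potential stands in for ωB97M-V with def2-TZVPD.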